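`CC(C)[C:3](=[O:1])[C@:9](C)([CH3:2])[O-:7]`

Two bonds carry this step: C2-C3 has to form and C9-C2 has to break. I write the step down: `CC(C)[C:3](=[O:1])[C@:9](C)([CH3:2])[O-:7]>>CC(C)[C@@:3]([O-:1])([C:9](C)=[O:7])[CH3:2]`. The step drawn here, read from left to right, is an alpha-ketol rearrangement of an alkoxide, a carbon group passing from the carbinol carbon to the carbonyl carbon.

I start with the left side. C9 holds O7, which bears the negative charge, and two methyl groups. One of those methyl groups is C2. C3 is the carbonyl carbon. It is double-bonded to O1 and holds an isopropyl group. C3 and C9 are joined to each other.

Now the right side. C2 stands on C3. O1 bears the negative charge there. C3 has four different neighbours: O1, C2, C9 and the isopropyl group. C9 is now a carbonyl carbon with O7 on it, and it keeps its other methyl group. So C3-O1 drops to a single bond, and O7-C9 rises to a double bond. Each side carries one negative charge. No atom enters or leaves. The moving carbon is C2, a methyl carbon, and it passes from C9 to C3. That is what the drawing gives me, and I commit to it.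

Next I fix my terms. Barriers are counted from the minimum at the reactant end of the path; unless something else is named they are given in electronic energy, in a conductor-like polarizable continuum model of water, at B3LYP-D3(BJ)/ma-def2-SVP (with p functions on hydrogen); the geometries were optimised in that medium too. Charges are IAO charges and bond orders are Wiberg bond orders in the IAO basis. Now the path itself. The path runs in one stage.

I look at C2 and its two contacts, C3 and C9. 1% into the stretch of the path in which the bonds change, the electronic energy at B3LYP-D3(BJ)/ma-def2-SVP (with p functions on hydrogen) in a conductor-like polarizable continuum model of water stands at 4.6 kcal/mol above the minimum at the reactant end of the path; C2-C3 is 2.31 Å long (bond order 0.04), C9-C2 is 1.59 Å long (0.90).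

Where does the transition state lie? The transition state lies at 54% of the stretch of the path in which the bonds change.

How far has the bond change gone there? The two forming and breaking bonds have made 52% of their change in bond order at the transition state, on average: by that measure (under 40% early, over 60% late) it is central; where it lies on the way, in per cent of the stretch, is another measure.

How high is the barrier? The calculation arrives at a barrier in electronic energy above the minimum at the reactant end of the path at B3LYP-D3(BJ)/ma-def2-SVP (with p functions on hydrogen) in a conductor-like polarizable continuum model of water that comes to 22.1 kcal/mol. Beside it stands a barrier in electronic energy above the minimum at the reactant end of the path at ωB97M-V/def2-TZVP//B3LYP-D3(BJ)/ma-def2-SVP (with p functions on hydrogen) in a conductor-like polarizable continuum model of water that comes to 23.8 kcal/mol.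

I go on along the path and keep my eye on C2, with C2-C3 and C9-C2 as the two bonds to read. 97% into the stretch of the path in which the bonds change, the electronic energy at B3LYP-D3(BJ)/ma-def2-SVP (with p functions on hydrogen) in a conductor-like polarizable continuum model of water stands at 8.8 kcal/mol above the minimum at the reactant end of the path; C2-C3 is 1.63 Å long (bond order 0.87), C9-C2 is 2.27 Å long (0.06). At 97% of that stretch the path is not yet at its end: the energy there lies 6.4 kcal/mol above the minimum at the product end of the path. The step carries a 2.4 kcal/mol reaction energy in electronic energy between the minima at the two ends of the path at B3LYP-D3(BJ)/ma-def2-SVP (with p functions on hydrogen) in a conductor-like polarizable continuum model of water.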